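Student: What number do people mean when they say "the barrier" of this cycloaddition?

Tutor: Look at the drawn structures to begin with. The first molecule, `CC[N+:8](=[CH2:9])[O-:6]`, has a positively charged N8 that carries an ethyl group, a double bond to the bare methylene C9 and a negatively charged O6. The second, `O=C(C(F)(F)F)[CH:3]=[CH2:7]`, has a terminal methylene C7 doubly bonded to C3, and C3 bears a ketone carbonyl with a trifluoromethyl group on its other side. In the product `CC[N:8]1[CH2:9][CH2:7][C@H:3](C(=O)C(F)(F)F)[O:6]1` C9-C7 forms and O6-C3 forms. C9-N8 drops to a single bond, and C7-C3 drops to a single bond. The product ring counts five atoms.

A forecaster who saw only these structures reasoned that the trifluoromethyl ketone should make the alkene a good electronic match for the other partner. It reasoned that the bare methylene and the ethyl group should put little in the way of the approach. The climb was therefore expected to be easier than with a plain alkene. For the reaction energy the forecaster argued that trading two pi bonds for two sigma bonds should release energy, and it thought that the lost conjugation of the ketone with the alkene should take a little of that back.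

Now a convention is needed: the level is ωB97M-V/def2-TZVP//B3LYP-D3(BJ)/def2-SVP in the gas phase and the energies are given in electronic energy, unless something else is named; a barrier is counted from the separated molecules. With that fixed, the saddle point stands as a 3.3 kcal/mol barrier in electronic energy above the separated molecules at ωB97M-V/def2-TZVP//B3LYP-D3(BJ)/def2-SVP in the gas phase. On this quantity, the blind forecast of 11.5 kcal/mol for the barrier in electronic energy above the separated molecules at ωB97M-V/def2-TZVP//B3LYP-D3(BJ)/def2-SVP in the gas phase lies 8.2 kcal/mol over the calculated value. The ring closure as a whole comes with a -32.2 kcal/mol reaction energy in electronic energy between the separate, relaxed molecules of the two sides at ωB97M-V/def2-TZVP//B3LYP-D3(BJ)/def2-SVP in the gas phase. The blind forecast of -30.0 kcal/mol for the reaction energy in electronic energy between the separate, relaxed molecules of the two sides at ωB97M-V/def2-TZVP//B3LYP-D3(BJ)/def2-SVP in the gas phase lies 2.2 kcal/mol over the calculated value.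

The same saddle point can be quoted in other kinds of energy. Zero-point energy is the vibrational energy that a molecule keeps even in its lowest vibrational state. With it included, the calculation has a 5.1 kcal/mol barrier in electronic energy with zero-point energy above the separated molecules at ωB97M-V/def2-TZVP//B3LYP-D3(BJ)/def2-SVP in the gas phase. The next kind yields a 4.4 kcal/mol barrier in enthalpy above the separated molecules at ωB97M-V/def2-TZVP//B3LYP-D3(BJ)/def2-SVP in the gas phase. After that comes an 18.0 kcal/mol barrier in free energy (harmonic, 1 atm) above the separated molecules at ωB97M-V/def2-TZVP//B3LYP-D3(BJ)/def2-SVP in the gas phase. Treating the low modes differently leaves an 18.8 kcal/mol barrier in free energy (low modes after Grimme, 1 atm) above the separated molecules at ωB97M-V/def2-TZVP//B3LYP-D3(BJ)/def2-SVP in the gas phase. Changing the standard state as well leads to a 16.9 kcal/mol barrier in free energy (low modes after Grimme, 1 M) above the separated molecules at ωB97M-V/def2-TZVP//B3LYP-D3(BJ)/def2-SVP in the gas phase.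

The other choice is the starting point of the count. The two molecules form a complex on their way to the saddle point, and counting from it one finds a 13.3 kcal/mol barrier in electronic energy above the complex of the two partners at ωB97M-V/def2-TZVP//B3LYP-D3(BJ)/def2-SVP in the gas phase. From that same zero the computed structures also yield a 14.6 kcal/mol barrier in free energy (low modes after Grimme, 1 atm) above the complex of the two partners at ωB97M-V/def2-TZVP//B3LYP-D3(BJ)/def2-SVP in the gas phase.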